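Notes to self, bromonitrile oxide plus methylcyclopropene. Start at the reactant end, with both partners still intact as drawn. The first partner is `Br[C:1]#[N+:3][O-:6]`: a bromine on C1, C1 triply bonded to N3, N3 carrying the formal positive charge and O6 the formal negative one. The second partner is `C[C:2]1=[CH:9]C1`: a three-membered ring with a double bond between C2 and C9, where C2 bears the methyl group and C9 bears a hydrogen. The ring's third carbon is a methylene that takes no part in the bond changes.

The product is `C[C@:2]12C[C@H:9]1[O:6][N:3]=[C:1]2Br`. Reading it against the reactants: C1-C2 forms and O6-C9 forms, which gives a five-membered ring fused onto the three-membered one. C1-N3 drops to a double bond, and C2-C9 drops to a single bond. The bromine stays on C1 and the methyl group stays on C2, so the carbon end of the nitrile oxide goes to the methyl-bearing carbon and the oxygen end goes to C9. At the transition state the reacting atoms C1, N3, O6, C9 and C2 make a ring of five atoms.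

Questions to carry along the path. Does the path have an intermediate or is it one event? Where does the transition state lie? How do the two new bonds stand against each other there? How high is the climb?

Conventions, to be said once: unless something else is named, an energy here is an electronic energy at B3LYP-D3(BJ)/def2-SVP in the gas phase, and a barrier is counted from the complex of the two partners; and the bond orders are of Wiberg's kind, in the IAO basis.

On the shape, the path has a single stage.

Now walk it. Near the start of the stretch, the things to look at are the two gaps, carbon to carbon and oxygen to carbon, and the energy already paid: at 3% of the stretch of the path in which the bonds change the electronic energy at B3LYP-D3(BJ)/def2-SVP in the gas phase is 6.7 kcal/mol above the complex of the two partners, with C1-C2 at 2.61 Å (bond order 0.06), O6-C9 at 2.59 Å (0.06).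

Next thing to locate is the top. In the calculation, the transition state lies at 21% of the stretch of the path in which the bonds change, and judged by how far the bond changes have come, the transition state is early. For the two new bonds at that place, at the transition state, C1-C2 and O6-C9 are about equally far along.

Past the top, I want to know where each new bond reaches its midpoint. The computed path says that C1-C2 is half changed at 43% of the stretch of the path in which the bonds change, and O6-C9 is half changed at 50% of that stretch.

Then a look on the product side, again at both new contacts and at the energy: at 77% of the stretch of the path in which the bonds change the electronic energy at B3LYP-D3(BJ)/def2-SVP in the gas phase is 34.2 kcal/mol below the complex of the two partners, with C1-C2 at 1.66 Å (bond order 0.90), O6-C9 at 1.88 Å (0.72).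

That leaves the height of the climb. The path's own level gives a barrier in electronic energy above the complex of the two partners at B3LYP-D3(BJ)/def2-SVP in the gas phase that comes to 9.3 kcal/mol. A single-point check on the same geometries returns a barrier in electronic energy above the complex of the two partners at ωB97M-V/def2-TZVP//B3LYP-D3(BJ)/def2-SVP in the gas phase that comes to 12.3 kcal/mol.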